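Which bonds have to be made and broken in `CS(=O)(=O)/[CH:6]=[CH:4]/[CH:5]=[CH2:1].CC(=O)OC[CH:2]=[O:3]>>CC(=O)OC[C@H:2]1[C@H:6](S(C)(=O)=O)[CH:4]=[CH:5][CH2:1][O:3]1`? Two bonds form, C6-C2 and C1-O3. C2-O3 drops to a single bond, C6-C4 and C5-C1 each drop to a single bond, and C4-C5 rises to a double bond. What do you see in the two molecules? The chain C1, C5, C4, C6 carries a methylsulfonyl group on C6, and the aldehyde carbon C2 carries the acetoxymethyl group. As drawn, from left to right, this step is a hetero-Diels-Alder reaction of a diene with a heterodienophile. Count round the product and you get a six-membered ring of O3, C2, C6, C4, C5 and C1.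

Where does the geometry come from? The saddle point and the minima on both sides were optimised at B3LYP-D3(BJ)/def2-SVP, and every other level you meet is a single point on those geometries. At the saddle point the reacting atoms form a ring of six atoms, and the shape is exo, with the acetoxymethyl group as reference. What stays open? How high is the barrier of this step? How far does that number differ from level to level? And what of the reaction energy?

To talk about energies you need a convention: energies are given in electronic energy at B3LYP-D3(BJ)/def2-SVP in the gas phase and a barrier is counted from the separated molecules, unless something else is named. Take the shifts before the barriers themselves, starting from the geometry's own level. Begin with the dispersion term: at B3LYP-D3(BJ)/def2-SVP, in electronic energy, the D3(BJ) dispersion term lowers the barrier, counted from the separated molecules, by 11.6 kcal/mol. Now keep the name of the functional and look at the basis set: in electronic energy in the gas phase, the change from B3LYP-D3(BJ)/def2-SVP to B3LYP-D3(BJ)/def2-TZVP//B3LYP-D3(BJ)/def2-SVP raises the barrier, counted from the separated molecules, by 8.1 kcal/mol. Next, swap the functional at the original basis set: in electronic energy in the gas phase, the change from B3LYP-D3(BJ)/def2-SVP to PBE0-D3(BJ)/def2-SVP//B3LYP-D3(BJ)/def2-SVP lowers the barrier, counted from the separated molecules, by 1.3 kcal/mol. Then comes a third functional with a basis set of its own: in electronic energy in the gas phase, the change from B3LYP-D3(BJ)/def2-SVP to ωB97X-D/6-311+G(d,p)//B3LYP-D3(BJ)/def2-SVP raises the barrier, counted from the separated molecules, by 9.3 kcal/mol. Finally, take that same functional with another basis set: in electronic energy in the gas phase, the change from B3LYP-D3(BJ)/def2-SVP to ωB97X-D/def2-TZVP//B3LYP-D3(BJ)/def2-SVP raises the barrier, counted from the separated molecules, by 12.2 kcal/mol.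

Now the barriers themselves, in the same order of levels, with the geometry's own level at the head: one set of structures, the saddle point and the minima on both sides as optimised at B3LYP-D3(BJ)/def2-SVP, gives a barrier in electronic energy above the separated molecules in the gas phase of 11.9 kcal/mol at B3LYP-D3(BJ)/def2-SVP, 23.5 kcal/mol at B3LYP/def2-SVP, 20.0 kcal/mol at B3LYP-D3(BJ)/def2-TZVP, 10.6 kcal/mol at PBE0-D3(BJ)/def2-SVP, 21.2 kcal/mol at ωB97X-D/6-311+G(d,p) and 24.1 kcal/mol at ωB97X-D/def2-TZVP.

Now the reaction energies, in that same order. You start with a reaction energy of -35.2 kcal/mol at B3LYP-D3(BJ)/def2-SVP in the gas phase, in electronic energy, between the separate, relaxed molecules of the two sides. Next to it stands a reaction energy of -24.7 kcal/mol at B3LYP/def2-SVP//B3LYP-D3(BJ)/def2-SVP in the gas phase, in electronic energy, between the separate, relaxed molecules of the two sides. The list continues with a reaction energy of -24.4 kcal/mol at B3LYP-D3(BJ)/def2-TZVP//B3LYP-D3(BJ)/def2-SVP in the gas phase, in electronic energy, between the separate, relaxed molecules of the two sides. After that you have a reaction energy of -43.0 kcal/mol at PBE0-D3(BJ)/def2-SVP//B3LYP-D3(BJ)/def2-SVP in the gas phase, in electronic energy, between the separate, relaxed molecules of the two sides. The calculation then gives a reaction energy of -32.8 kcal/mol at ωB97X-D/6-311+G(d,p)//B3LYP-D3(BJ)/def2-SVP in the gas phase, in electronic energy, between the separate, relaxed molecules of the two sides. Closing the list is a reaction energy of -29.9 kcal/mol at ωB97X-D/def2-TZVP//B3LYP-D3(BJ)/def2-SVP in the gas phase, in electronic energy, between the separate, relaxed molecules of the two sides.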